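Which atoms of this pyrone and this alkene join, and what does each molecule become? Look at the groups around the reacting atoms in the reaction as drawn: `O=c1o[cH:5][cH:9][cH:8][cH:2]1.C/[CH:7]=[CH:3]/C=O>>C[C@@H:7]1[C@@H:2]2C(=O)O[C@@H:5]([CH:9]=[CH:8]2)[C@H:3]1C=O`. The step drawn here, read from left to right, is a Diels-Alder reaction of a 2-pyrone with an alkene.

On the left stands the pyrone, a six-membered ring of five carbons and one oxygen. Its carbonyl carbon is bonded to the ring oxygen and to C2. C5 is bonded to the ring oxygen from the other side, and C8 and C9 lie between C2 and C5. The partner is a four-carbon aldehyde: C7 carries a methyl group, C3 carries the formyl group, and these two groups lie trans across the double bond C7-C3 as drawn. The four carbons C2, C5, C3 and C7 carry one hydrogen each.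

On the right stands a single molecule, a bicyclic lactone. Two bonds are new there: C2-C7 and C5-C3. No bond is gone. C2-C8 drops to a single bond, C9-C5 drops to a single bond, C7-C3 drops to a single bond, and C8-C9 rises to a double bond. C2 and C5 are the bridgeheads, linked by three two-atom bridges: the lactone carbonyl carbon with its ring oxygen, C8-C9, and C7-C3.

The geometries come from B3LYP-D3(BJ)/def2-SVP and stay the same at both levels; by reaction energy is meant the difference between the separate, relaxed molecules of the two sides; the comparison is of electronic energies in the gas phase. The reaction energy of this step is -22.6 kcal/mol at M06-2X/def2-TZVP, -26.2 kcal/mol at ωB97M-V/def2-TZVP: a shift of -3.6 kcal/mol. Over 317 counted steps of this class, shifts run from -4.7 kcal/mol to -3.5 kcal/mol in eight cases of ten, with a median of -4.1 kcal/mol; this step, one of those counted, lies inside that span. With a further step of this class in hand, its reaction energy at M06-2X/def2-TZVP less 4.1 kcal/mol stands for the one at ωB97M-V/def2-TZVP; 0.6 kcal/mol is the margin, as far as that span reaches from the median; it is the shift's spread that the margin measures: how near either level comes to the true value is another matter. Worked on this step, -22.6 kcal/mol less 4.1 kcal/mol makes -26.7 kcal/mol, against -26.2 kcal/mol at ωB97M-V/def2-TZVP, a gap of 0.5 kcal/mol, inside the margin.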